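`Fc1cccc(/[C:2]([CH3:4])=[CH:6]/[CH:7]=[O:8])c1`

The fluorophenyl ring sits on C2, next to the methyl carbon C4 that carries H4, and the aldehyde oxygen O8 sits at the far end of the chain: `Fc1cccc(/[C:2]([CH3:4])=[CH:6]/[CH:7]=[O:8])c1>>Fc1cccc([C:2](=[CH2:4])/[CH:6]=[CH:7]\[OH:8])c1`. As drawn, from left to right, this step is a [1,5] sigmatropic shift of hydrogen from a methyl group, cis to the carbonyl group, to the oxygen of an enone or enal, giving a dienol. The molecule on the left is an enal, one neutral molecule whose two double bonds are C2-C6 and C7-O8, with C6-C7 as the single bond between them. On its ring the fluorine stands meta to the carbon bonded to C2. The molecule on the right is a dienol, also one neutral molecule, with a methylene end at C4 and a hydroxyl group at O8. As drawn, O8 and C2 stand on the same side of its C6-C7 double bond. H4 starts on C4 and ends on O8, and those two atoms stand at opposite ends of the chain C4, C2, C6, C7, O8. The new bond on the product side is H4-O8, and the bond that is gone is H4-C4. C4 carries three hydrogens on the left and two on the right, while O8 carries none on the left and one on the right. Along the chain, C4-C2 rises to a double bond, C2-C6 drops to a single bond, C6-C7 rises to a double bond, and C7-O8 drops to a single bond. The geometries, the harmonic frequencies and the energies all come from one level, B3LYP-D3(BJ)/def2-SVP in the gas phase; the class is one in which one molecule becomes another; both reaction energies are taken between the reactant and the product, each at its lowest located minimum, the reactant side's energy being taken off the product side's. This step's reaction energy is 8.9 kcal/mol in electronic energy and 9.5 kcal/mol with zero-point energy: a correction of +0.6 kcal/mol. The correction is a change in zero-point energy, the energy that every vibration keeps even at absolute zero: as many molecules leave as entered, and what changes is how stiff the vibrations are. Leaving the class aside and counting all 14,077 computed steps in which one molecule becomes another, none larger than 26 non-hydrogen atoms, the median correction is 0.0 kcal/mol, four in five from -0.9 kcal/mol to +1.8 kcal/mol; for a step whose class is not counted, that gives: the electronic reaction energy as it stands, margin 1.8 kcal/mol. In this class by itself 153 steps are counted: a median correction of +0.8 kcal/mol, with four in five from +0.5 kcal/mol to +1.0 kcal/mol; this step's own correction lies inside that range. The finer rule puts the reaction energy with zero-point energy of a further step of the class at its electronic reaction energy plus 0.8 kcal/mol, margin 0.3 kcal/mol (how far that range reaches from its median); what the margin covers is the correction's spread, not the error of a reaction energy. Here the rule by the count of molecules leaves 8.9 kcal/mol as it stands, and the calculation gives 9.5 kcal/mol: a gap of 0.6 kcal/mol, inside that rule's margin of 1.8 kcal/mol. The class's rule yields 8.9 kcal/mol plus 0.8 kcal/mol, that is 9.7 kcal/mol, and leaves 0.2 kcal/mol to the computed 9.5 kcal/mol: inside the class's margin of 0.3 kcal/mol; of the two the class's rule lands nearer.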